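`[N-:5]=[N+:3]=[O:7].C1CC1[CH:6]=[CH2:2]`

What happens to the barrier and to the transition state when the cyclopropyl group on C6 of this alkene is swapped for a dimethylcarbamoyl group?

Let us begin with what is drawn. The cyclopropyl member is `[N-:5]=[N+:3]=[O:7].C1CC1[CH:6]=[CH2:2]>>C1CC1[C@@H:6]1[O:7][N:3]=[N:5][CH2:2]1`, and the dimethylcarbamoyl member is `[N-:5]=[N+:3]=[O:7].CN(C)C(=O)[CH:6]=[CH2:2]>>CN(C)C(=O)[C@H:6]1[O:7][N:3]=[N:5][CH2:2]1`. Both start from `[N-:5]=[N+:3]=[O:7]`, and in both alkenes C2 is a methylene end while C6 carries the group that varies. Read the labels along the drawing: O7-C6 forms at the carbon bearing the group, N5-C2 forms at the other end, and the reacting atoms make a ring of five atoms. The change sits directly on an atom that gains a bond: the cyclopropyl ring in one case and the carbonyl carbon of the dimethylcarbamoyl group in the other are joined straight to C6.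

Now think ahead from the structures alone, as a forecaster did. The forecaster reasoned that the carbonyl would polarize the double bond and leave C2 as the electron-poor carbon. The forecaster expected the nucleophilic N5 to engage C2 and the carbonyl to delocalize the partial charge developing at C6. The forecaster thought the cyclopropyl group would have a small effect. The forecaster expected the dimethylcarbamoyl member to have the lower barrier and put a size on the gap.

Unless the sentence names something else, read every energy as electronic energy at ωB97M-V/def2-TZVP on geometries from B3LYP-D3(BJ)/def2-SVP in the gas phase and every barrier as measured from the separated molecules. The blind forecast that the dimethylcarbamoyl member would have the lower barrier holds: the barrier in electronic energy above the separated molecules at ωB97M-V/def2-TZVP//B3LYP-D3(BJ)/def2-SVP in the gas phase for the cyclopropyl member, 27.8 kcal/mol, is higher than that for the dimethylcarbamoyl member, 26.7 kcal/mol. On the size of the gap, the blind forecast of 2.5 kcal/mol for the gap by which the dimethylcarbamoyl member would lie below the other, both barriers taken in electronic energy above the separated molecules at ωB97M-V/def2-TZVP//B3LYP-D3(BJ)/def2-SVP in the gas phase, came out 1.4 kcal/mol too large, which counts as a hit. Stated as one difference between the members, the barrier in electronic energy above the separated molecules at ωB97M-V/def2-TZVP//B3LYP-D3(BJ)/def2-SVP in the gas phase of the dimethylcarbamoyl member lies 1.1 kcal/mol below that of the cyclopropyl member.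

Next, go to each transition state and take the bonds one at a time. Charges are IAO charges and bond orders are Wiberg bond orders in the IAO basis, at B3LYP-D3(BJ)/def2-SVP. Start with the bond at C6, the carbon that carries the group. The cyclopropyl member shows lengths of 2.15 Å for O7-C6 and 1.97 Å for N5-C2 at the transition state of the cyclopropyl member, and the dimethylcarbamoyl member shows lengths of 2.13 Å for O7-C6 and 1.93 Å for N5-C2 at the transition state of the dimethylcarbamoyl member. For that bond and its oxygen, the two members are about the same in the O7-C6 distance and the charge on O7, all at the transition state. Now go across the ring to C2, where the other new bond closes. N5-C2 at the transition state of the dimethylcarbamoyl member, 1.93 Å, is shorter than that bond at the transition state of the cyclopropyl member, 1.97 Å.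

The charges on the atoms that carry these bonds are the next thing to read. Beginning at the carbon with the group, the charge on C6 at the transition state of the cyclopropyl member, -0.05 e, is more positive than that at the transition state of the dimethylcarbamoyl member, -0.13 e. At the methylene end, the charge on C2 at the transition state of the dimethylcarbamoyl member, -0.24 e, is more positive than that at the transition state of the cyclopropyl member, -0.27 e. On the nitrogen bonding to that carbon, the charge on N5 at the transition state of the dimethylcarbamoyl member, -0.14 e, is more positive than that at the transition state of the cyclopropyl member, -0.17 e.

Along the path, the transition state is central in both members. Where the step ends, the reaction energy in electronic energy between the separate, relaxed molecules of the two sides at ωB97M-V/def2-TZVP//B3LYP-D3(BJ)/def2-SVP in the gas phase for the cyclopropyl member, -12.9 kcal/mol, and that for the dimethylcarbamoyl member, -12.6 kcal/mol, are about the same. The two barriers can also be read at the geometry's own level, and the barrier in electronic energy above the separated molecules at B3LYP-D3(BJ)/def2-SVP in the gas phase for the dimethylcarbamoyl member, 21.1 kcal/mol, is lower than that for the cyclopropyl member, 22.4 kcal/mol.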